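The ring in which the bonds change has six atoms, and we read it from the reaction as drawn: `O=S(=O)(c1ccccc1)[C:7]([CH:4]=[CH2:1])=[CH2:2].FC(F)[CH:3]=[O:9]>>O=S(=O)(c1ccccc1)[C:7]1=[CH:4][CH2:1][C@@H:3](C(F)F)[O:9][CH2:2]1`. Going round it, we meet C1, C4, C7, C2, O9 and C3. As drawn, from left to right, this step is a hetero-Diels-Alder reaction of a diene with a heterodienophile. The new bonds are C1-C3 and C2-O9. C1-C4 and C7-C2 each drop to a single bond, C3-O9 drops to a single bond, and C4-C7 rises to a double bond. The phenylsulfonyl group stays on C7 and the difluoromethyl group stays on C3. The transition state is endo, with difluoromethyl as the reference group.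

How high is the barrier of this step? And since one saddle point carries several correct numbers, which of them do we mean when we say "the barrier"?

We fix the convention now: unless the sentence names something else, read every energy as electronic energy at ωB97M-V/def2-TZVP on geometries from B3LYP-D3(BJ)/def2-SVP in the gas phase and every barrier as measured from the separated molecules. We start from the bare electronic energy, where the calculation finds a 15.2 kcal/mol barrier above the separated molecules, in electronic energy at ωB97M-V/def2-TZVP//B3LYP-D3(BJ)/def2-SVP in the gas phase. Zero-point energy comes next, and with it we have a 17.3 kcal/mol barrier above the separated molecules, in electronic energy with zero-point energy at ωB97M-V/def2-TZVP//B3LYP-D3(BJ)/def2-SVP in the gas phase. Enthalpy is the next rung, with a 16.3 kcal/mol barrier above the separated molecules, in enthalpy at ωB97M-V/def2-TZVP//B3LYP-D3(BJ)/def2-SVP in the gas phase.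

The free energy of activation is the difference in Gibbs free energy between the saddle point and the separated reactants, at a chosen temperature and standard state. The harmonic treatment gives a 31.9 kcal/mol barrier above the separated molecules, in free energy (harmonic, 1 atm) at ωB97M-V/def2-TZVP//B3LYP-D3(BJ)/def2-SVP in the gas phase. Treating the low modes after Grimme, we read a 32.3 kcal/mol barrier above the separated molecules, in free energy (low modes after Grimme, 1 atm) at ωB97M-V/def2-TZVP//B3LYP-D3(BJ)/def2-SVP in the gas phase. Moving to the other standard state, the harmonic treatment gives a 30.0 kcal/mol barrier above the separated molecules, in free energy (harmonic, 1 M) at ωB97M-V/def2-TZVP//B3LYP-D3(BJ)/def2-SVP in the gas phase. With the low modes after Grimme, that standard state carries a 30.4 kcal/mol barrier above the separated molecules, in free energy (low modes after Grimme, 1 M) at ωB97M-V/def2-TZVP//B3LYP-D3(BJ)/def2-SVP in the gas phase.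

Now we keep the geometries and ask what other levels give. With the saddle point and the minima on both sides kept as optimised at B3LYP-D3(BJ)/def2-SVP, the barrier in electronic energy above the separated molecules in the gas phase comes to 8.2 kcal/mol at B3LYP-D3(BJ)/def2-SVP, 15.5 kcal/mol at M06-2X/def2-TZVP, 15.6 kcal/mol at ωB97X-D/6-311+G(d,p) and 15.2 kcal/mol at ωB97M-V/def2-TZVP. Against the geometry's own level, in electronic energy in the gas phase, the change from B3LYP-D3(BJ)/def2-SVP to M06-2X/def2-TZVP//B3LYP-D3(BJ)/def2-SVP raises the barrier, counted from the separated molecules, by 7.3 kcal/mol. Beside it, in electronic energy in the gas phase, the change from B3LYP-D3(BJ)/def2-SVP to ωB97X-D/6-311+G(d,p)//B3LYP-D3(BJ)/def2-SVP raises the barrier, counted from the separated molecules, by 7.4 kcal/mol.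

Does the medium move the barrier? We take four continuum treatments in turn. For the first, at B3LYP-D3(BJ)/def2-SVP, in electronic energy, a conductor-like polarizable continuum model of acetonitrile in place of the gas phase moves the barrier, counted from the separated molecules, by 0.4 kcal/mol: the two values count as about the same. Next, at B3LYP-D3(BJ)/def2-SVP, in electronic energy, the SMD (solvation model based on density) continuum model of acetonitrile in place of the gas phase moves the barrier, counted from the separated molecules, by 0.4 kcal/mol: the two values count as about the same. Then, at B3LYP-D3(BJ)/def2-SVP, in electronic energy, a conductor-like polarizable continuum model of toluene in place of the gas phase moves the barrier, counted from the separated molecules, by 0.2 kcal/mol: the two values count as about the same. Finally, at B3LYP-D3(BJ)/def2-SVP, in electronic energy, the SMD (solvation model based on density) continuum model of toluene in place of the gas phase moves the barrier, counted from the separated molecules, by 0.0 kcal/mol: the two values count as about the same.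

Where does the step lead? The step ends with a reaction energy that comes to -33.1 kcal/mol between the minima at the two ends of the path, in electronic energy at ωB97M-V/def2-TZVP//B3LYP-D3(BJ)/def2-SVP in the gas phase. The same path shows a reaction energy that comes to -30.6 kcal/mol between the minima at the two ends of the path, in electronic energy at B3LYP-D3(BJ)/def2-SVP in the gas phase.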